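The forecaster thought first of the drawn step as a whole. As drawn, it reads `C/[CH:5]=[CH:6]/[CH2:2][O:7]/[CH:9]=[CH:4]/c1ccccc1F>>C[C@H:5]([CH:6]=[CH2:2])[C@@H:4](c1ccccc1F)[CH:9]=[O:7]`. As drawn, from left to right, this step is a Claisen-type [3,3]-sigmatropic rearrangement of an allyl vinyl or allyl aryl ether, sulfide or amine.

The reacting chain runs through C4, C9, O7, C2, C6 and C5, with a double bond between C4 and C9 and another between C6 and C5. C5 carries a methyl group and C4 carries the ortho-fluorophenyl ring, so each of the two carbons that must meet bears one substituent. O7-C2 breaks and C4-C5 forms. C9-O7 rises to a double bond and C2-C6 rises to a double bond, whereas C4-C9 drops to a single bond and C6-C5 drops to a single bond.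

The forecaster pictured these six atoms as one cyclic array in a concerted shift. It reasoned that the array would behave like two weakly coupled allyl-type fragments. The forecaster argued that the aryl group on C4 would delocalize partial radical or anionic character there, and that this would loosen the forming bond. It also expected that group to lower the barrier somewhat. The methyl group on C5 should have a smaller electronic effect. For a boat arrangement the forecaster assumed that the substituents on C4 and C5 would be eclipsed across the forming bond, and that the two fragments would stack in an eclipsed way. It concluded that a boat should lie above a chair, and it based its barrier on that balance.

For the geometry the forecaster expected a loose, slightly dissociative transition state. The carbon-oxygen bond should be clearly stretched, and the forming carbon-carbon bond should still be long. The aryl group on C4 was thought to lengthen that forming bond further. The forecaster reasoned that bond breaking would stand near the middle of its course, while bond formation would be less advanced. It judged the transition state central on that account, rather than clearly early or late.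

The calculation takes up the same questions, and geometry comes first. At the saddle point the six reacting atoms lie roughly as in the boat form of cyclohexane. The optimised path opens with an O7-C2 distance of 1.43 Å at the reactant end of the path and reaches an O7-C2 distance of 2.10 Å at the transition state. The forecast of 1.95 Å for O7-C2 is 0.15 Å shorter than the calculated value and counts as a hit.

Next comes the carbon-carbon bond that the step creates. The new bond has a C4-C5 distance of 1.56 Å at the product end of the path and a C4-C5 distance of 2.52 Å at the transition state. The forecast of 2.35 Å for C4-C5 is 0.17 Å shorter than the calculated value.

The next measure is bonding, in place of distance. Charges are IAO charges and bond orders are Wiberg bond orders in the IAO basis, at B3LYP-D3(BJ)/def2-SVP. The two bonds named in the drawing stand as C4-C5 with a bond order of 0.23 at the transition state and O7-C2 with a bond order of 0.30. Elsewhere in the ring the optimised structure has C9-O7 with a bond order of 1.50 and C2-C6 with a bond order of 1.47. Beside them stand C4-C9 with a bond order of 1.40 and C6-C5 with a bond order of 1.48.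

In terms of progress, O7-C2 has made 68% of its change in bond order, while C4-C5 has made 25% of its change in bond order. On average the two forming and breaking bonds stand at 46% of their change in bond order. The blind forecast that the transition state would be central holds: this is a central transition state.

As for the sequence of the two bonds, along the path O7-C2 changes before C4-C5. In the same structure, at the transition state, C4-C5 is less advanced than O7-C2. The path runs in one stage.

The atoms of the breaking bond can be followed by their charges. The calculation sets -0.32 e on O7 at the reactant end of the path beside -0.43 e on O7 at the transition state. The partner atom shows -0.04 e on C2 at the reactant end of the path beside -0.14 e on C2 at the transition state.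

The energies remain. Unless something else is named, barriers are counted from the reactant at its lowest located minimum and given in electronic energy, in the gas phase, at PBE0-D3(BJ)/def2-TZVP//B3LYP-D3(BJ)/def2-SVP. The overall balance of the step is a reaction energy that comes to -10.9 kcal/mol in electronic energy between the reactant and the product, each at its lowest located minimum at PBE0-D3(BJ)/def2-TZVP//B3LYP-D3(BJ)/def2-SVP in the gas phase. The climb itself comes out as a 29.8 kcal/mol barrier in electronic energy above the reactant at its lowest located minimum at PBE0-D3(BJ)/def2-TZVP//B3LYP-D3(BJ)/def2-SVP in the gas phase. The blind forecast of 32.0 kcal/mol for the barrier in electronic energy above the reactant at its lowest located minimum at PBE0-D3(BJ)/def2-TZVP//B3LYP-D3(BJ)/def2-SVP in the gas phase lies 2.2 kcal/mol over the calculated value.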